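`C/[N:1]=[C:4](c1ccoc1)/[CH:5]=[C:2](/C)[O:3][C:9](C)=O`

N1-C9 and O3-C9 are the bonds to be made and broken in `C/[N:1]=[C:4](c1ccoc1)/[CH:5]=[C:2](/C)[O:3][C:9](C)=O>>C[N:1](/[C:4](c1ccoc1)=[CH:5]\[C:2](C)=[O:3])[C:9](C)=O`. The step drawn here, read from left to right, is a 1,5-shift of an acyl group from oxygen to nitrogen.

What is the starting molecule? It is an imine and an enol acetate in one chain of five atoms: N1, C4, C5, C2 and O3. N1 and O3 stand at the two ends of this chain. The acetyl group is attached at O3, and N1 has a lone pair and no acyl group.

What sits at each reacting atom? N1 carries a methyl group and a double bond to C4. C4 carries the furan ring, joined through a ring carbon that is not bonded to the ring oxygen, and a single bond to C5. C5 bears one hydrogen and a double bond to C2. C2 carries a methyl group and a single bond to O3. O3 links C2 to C9, the carbonyl carbon of the acetyl group, and C9 also bears a methyl group and its carbonyl oxygen.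

Which other bonds of the chain change? N1-C4 drops to a single bond. C4-C5 rises to a double bond. C5-C2 drops to a single bond. C2-O3 rises to a double bond.

What is new in the product, `C[C:2](=[O:3])/[CH:5]=[C:4](/c1ccoc1)[N:1](C)[C:9](C)=O`? N1 is now an amide nitrogen, bearing the acetyl group through N1-C9, and C2 with O3 is now the carbonyl group of a ketone.

On geometries from B3LYP-D3(BJ)/def2-SVP throughout: electronic energies in the gas phase, with barriers from the reactant at its lowest located minimum. Between M06-2X/def2-TZVP and ωB97M-V/def2-TZVP this step's barrier moves by -0.6 kcal/mol: from 10.3 kcal/mol to 9.7 kcal/mol. Its class, 96 steps computed alike, has a median of -0.8 kcal/mol for that change, with eight of ten from -1.8 kcal/mol to -0.5 kcal/mol: this step lies inside that span. In eight of ten or more of these steps the class's median, added to the barrier at M06-2X/def2-TZVP, gave the barrier at ωB97M-V/def2-TZVP to within 1.0 kcal/mol: on a next step of the class computed alike allow for that much. On this step itself 10.3 kcal/mol with the median added gives 9.5 kcal/mol, 0.2 kcal/mol from the 9.7 kcal/mol at ωB97M-V/def2-TZVP: within that allowance; without the median added the miss is 0.6 kcal/mol; this step is one of the 96 steps counted.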